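How does a molecule swap two oxygen substituents between neighbouring carbons in a single step, and what does that cost? Let us put the reactant on the board: `C[C@@:1](O)([O:8]O)[CH2:9][OH:5]`. C1 carries a methyl group, a hydroxyl group, the hydroperoxy group through O8, and the methylene carbon C9. C9 in turn carries the hydroxyl oxygen O5. Now the product beside it: `C[C:1](O)([OH:5])[CH2:9][O:8]O`. Here O5 sits on C1 and the hydroperoxy group hangs from C9 through O8.

We read off the bookkeeping. C1-O8 breaks and C9-O5 breaks. C1-O5 forms and C9-O8 forms. The carbon-carbon link between C1 and C9 is drawn single on both sides, and the four reacting atoms C1, O8, C9 and O5 make a ring of four at the saddle point. Each oxygen has to reach for the neighbouring carbon while it lets go of its own.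

What do the four contacts look like at the saddle point? The calculation gives C1-O5 at 2.07 Å and C9-O8 at 1.96 Å and C1-O8 at 2.21 Å and C9-O5 at 1.87 Å at the transition state. Within the breaking pair, C9-O5 at the transition state, 1.87 Å, is shorter than C1-O8, 2.21 Å.

Lengths alone do not tell us how much bonding is left, and for that we turn to bond orders; the bond orders are of Wiberg's kind, in the IAO basis and the charges are IAO charges, at B3LYP-D3(BJ)/def2-SVP on the data set's geometries. How much of each bond's change has been made? For the bonds at C1 the calculation gives that C1-O8 stands at 84% of its change in bond order at the transition state, and C1-O5 stands at 27% of its change in bond order. For the bonds at C9, C9-O5 stands at 55% of its change in bond order, and C9-O8 stands at 37% of its change in bond order. At C1 we can set breaking against forming: at the transition state, C1-O8 is further along than C1-O5. The same question at C9: at the transition state, C9-O8 is less advanced than C9-O5.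

If C1 has given up so much of its bond to O8, where does the charge sit? The calculation finds C1 with a charge of 0.44 e at the transition state and C9 with a charge of -0.04 e. The two oxygens show O8 with a charge of -0.42 e and O5 with a charge of -0.67 e.

Which side does the saddle point look like? Over the four bonds, on average the four forming and breaking bonds stand at 51% of their change in bond order, and the transition state is central.

Now we can ask for energies, and we fix our convention: the level is B3LYP-D3/TZVP in the gas phase and the energies are given in electronic energy, unless something else is named; a barrier is counted from the reactant as the data set optimised it on its own. The RGD1 data set gives the energies, at B3LYP-D3/TZVP; ours, on the set's geometries, are the bond orders and charges, at B3LYP-D3(BJ)/def2-SVP; the set assigned the saddle point to this reaction with a trained classifier, and it reports no path followed from it at a DFT level. How high is the climb? The calculation gives a 70.0 kcal/mol barrier in electronic energy at B3LYP-D3/TZVP in the gas phase (above the reactant as the data set optimised it on its own). How do the two sides compare? We find a reaction energy in electronic energy at B3LYP-D3/TZVP in the gas phase (between the molecules of the two sides, each as the data set optimised it on its own) that comes to -4.9 kcal/mol. And for the way back, the calculation gives a reverse barrier in electronic energy at B3LYP-D3/TZVP in the gas phase (above the product as the data set optimised it on its own) that comes to 74.9 kcal/mol.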